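Look at the step as drawn, `CC[S@:9](=O)[O:7][CH2:1][CH:3]=[C:6](C)C>>CC[S@:9](=O)(=[O:7])[C:6](C)(C)[CH:3]=[CH2:1]`: C6-S9 has to form and C1-O7 has to break. Read the labels with care. In the reactant, O7 joins S9 to the methylene carbon C1, and C6, the carbon with two methyl groups, carries the double bond to C3. In the product, those two methyl groups still stand on C6, and C6 is bonded to S9. And the bonds around them? C6-C3 drops to a single bond, C3-C1 rises to a double bond, and O7-S9 rises to a double bond. The step drawn here, read from left to right, is a [2,3] rearrangement of an allyl sulfinate to an allyl sulfone. At the saddle point, the reacting atoms form a ring of five atoms. That saddle point and the minima on both sides were optimised at B3LYP-D3(BJ)/def2-SVP, and every other level you meet here is a single point on those geometries. Two questions are open. How high is the barrier at each level? And how large is the shift from the geometry's own level?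

Now the energies: unless something else is named, an energy here is an electronic energy at B3LYP-D3(BJ)/def2-SVP in the gas phase, and a barrier is counted from the reactant at its lowest located minimum. The step has to clear a 32.6 kcal/mol barrier at B3LYP-D3(BJ)/def2-SVP in the gas phase, in electronic energy, above the reactant at its lowest located minimum. For the whole step, the calculation finds a reaction energy of 3.3 kcal/mol at B3LYP-D3(BJ)/def2-SVP in the gas phase, in electronic energy, between the reactant and the product, each at its lowest located minimum.

Keep the structures and change the level. What do you get at M06-2X/6-311+G(d,p)? On those same geometries, the calculation gives a 39.6 kcal/mol barrier at M06-2X/6-311+G(d,p)//B3LYP-D3(BJ)/def2-SVP in the gas phase, in electronic energy, above the reactant at its lowest located minimum. For the whole step, you read a reaction energy of 0.5 kcal/mol at M06-2X/6-311+G(d,p)//B3LYP-D3(BJ)/def2-SVP in the gas phase, in electronic energy, between the reactant and the product, each at its lowest located minimum. How large is the shift? Set against B3LYP-D3(BJ)/def2-SVP, M06-2X/6-311+G(d,p)//B3LYP-D3(BJ)/def2-SVP raises the barrier, counted from the reactant at its lowest located minimum, by 7.0 kcal/mol, both in electronic energy in the gas phase.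

Next comes M06-2X/6-31G(d), where the basis set changes. What does this level show on the same geometries? You read off a 42.2 kcal/mol barrier at M06-2X/6-31G(d)//B3LYP-D3(BJ)/def2-SVP in the gas phase, in electronic energy, above the reactant at its lowest located minimum. The two ends of the step are separated by a reaction energy of 1.1 kcal/mol at M06-2X/6-31G(d)//B3LYP-D3(BJ)/def2-SVP in the gas phase, in electronic energy, between the reactant and the product, each at its lowest located minimum. And the shift here? Set against B3LYP-D3(BJ)/def2-SVP, M06-2X/6-31G(d)//B3LYP-D3(BJ)/def2-SVP raises the barrier, counted from the reactant at its lowest located minimum, by 9.6 kcal/mol, both in electronic energy in the gas phase. Outside that comparison, ωB97M-V/def2-TZVP, which benchmarks usually find more accurate, gives this step a barrier of 34.4 kcal/mol and a reaction energy of -10.6 kcal/mol on the same geometries. In electronic energy the step is therefore downhill, not uphill.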